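Student: How do I get from these two drawings to a barrier and a reaction energy, when all I have is the structures?

Here is the problem as it is set. Consider the rearrangement `C=[C:2](/[N:9]=[C:8](\C)O)[O:1]C>>C=[C:2]=[N:9][C:8](C)(O)[O:1]C`, a single molecule on each side. For the convention, energies are given in electronic energy at B3LYP-D3/TZVP in the gas phase, unless something else is named, and a barrier is counted from the reactant as the data set optimised it on its own. The energies are the RGD1 data set's own, at B3LYP-D3/TZVP; the set assigned the saddle point to this reaction with a trained classifier and reports no path followed from it at a DFT level; bond orders and charges are ours, at B3LYP-D3(BJ)/def2-SVP on the data set's geometries. How high is the barrier, and what is the reaction energy?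

Let us begin with what the drawings show. In the reactant, C2 carries a terminal methylene group through a double bond, the methoxy oxygen O1, and the nitrogen N9. N9 is doubly bonded to C8, and C8 bears a methyl and a hydroxyl group. In the product, the methoxy oxygen sits on C8, which now has four single bonds, and C2 is doubly bonded both to the methylene carbon and to N9. So the list of changes is short. C8-O1 forms and C2-O1 breaks. C8-N9 drops to a single bond, and C2-N9 rises to a double bond. The four reacting atoms C2, O1, C8 and N9 close a ring of four at the transition state, with the oxygen bound to both carbons.

What would one guess from that alone? The forecaster reasoned that a thermal shift of a group over three atoms is electronically disfavoured, and it thought the oxygen lone pairs could soften that penalty somewhat. The forecaster judged that an alkoxy group migrates less readily than hydrogen or an acyl group. It thought that the hydroxyl on the receiving carbon would weakly deactivate it toward another oxygen. The forecaster expected the product to lie above the reactant and the small ring to be costly, so it expected a high barrier. For the geometry, the forecaster pictured the breaking bond as already stretched, and it expected the forming bond to be somewhat longer still.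

Now the height. The calculation gives a 54.8 kcal/mol barrier in electronic energy at B3LYP-D3/TZVP in the gas phase (above the reactant as the data set optimised it on its own). On that count, the blind forecast of 41.0 kcal/mol for the barrier in electronic energy at B3LYP-D3/TZVP in the gas phase (above the reactant as the data set optimised it on its own) came out 13.8 kcal/mol too low.

The second quantity asked for compares the two sides, and here the calculation gives a reaction energy of 9.9 kcal/mol in electronic energy at B3LYP-D3/TZVP in the gas phase (between the molecules of the two sides, each as the data set optimised it on its own). For the way back it gives a reverse barrier of 44.9 kcal/mol in electronic energy at B3LYP-D3/TZVP in the gas phase (above the product as the data set optimised it on its own).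

Next, where does the oxygen stand in the four-membered ring? The calculated saddle point has C8-O1 at 1.73 Å and C2-O1 at 1.74 Å at the transition state. For the forming bond, the forecast of 2.05 Å for C8-O1 came out 0.32 Å too long. For the breaking bond, the forecast of 1.90 Å for C2-O1 came out 0.16 Å too long.

How much bonding do those distances carry? A word on the measures: charges are IAO charges and bond orders are Wiberg bond orders in the IAO basis, at B3LYP-D3(BJ)/def2-SVP on the data set's geometries. The calculation gives a bond order of 0.56 for C8-O1 at the transition state and a bond order of 0.53 for C2-O1. The two bonds to nitrogen show a bond order of 1.12 for C8-N9 and a bond order of 1.51 for C2-N9. On the position of this structure between the two sides, the saddle point is central, and the two forming and breaking bonds have made 53% of their change in bond order on average at the transition state.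

The answer: a barrier of 54.8 kcal/mol in electronic energy at B3LYP-D3/TZVP in the gas phase (above the reactant as the data set optimised it on its own); a reaction energy of 9.9 kcal/mol in electronic energy at B3LYP-D3/TZVP in the gas phase (between the molecules of the two sides, each as the data set optimised it on its own).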